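In the reaction `COC(OC)[C:4](=[O:6])[CH2:9][SiH:7](C)C>>COC(OC)[C:4]([O:6][SiH:7](C)C)=[CH2:9]`, the carbonyl carbon C4 bears a dimethoxymethyl group, whose central carbon holds two methoxy groups and one hydrogen, and the neighbouring methylene carbon C9 bears the silicon atom Si7, whose other substituents are two methyl groups and one hydrogen. The step drawn here, read from left to right, is a 1,3-shift of a silyl group from carbon to oxygen. The reactant `COC(OC)[C:4](=[O:6])[CH2:9][SiH:7](C)C` is a ketone with silicon on the carbon next to the carbonyl group, and its oxygen O6 is terminal. The product `[CH2:9]=[C:4]([O:6][SiH:7](C)C)C(OC)OC` is a silyl enol ether: O6 now bridges C4 and Si7, C4 is an alkene carbon that carries the dimethoxymethyl group, and C9 is a terminal methylene end. Both molecules are neutral as drawn, and they are isomers. On the product side, Si7-O6 is the new bond, and Si7-C9 is gone. C9-C4 rises to a double bond, and C4-O6 drops to a single bond. The geometries come from B3LYP-D3(BJ)/def2-SVP and stay the same at both levels; all energies are electronic energies in the gas phase; reaction energies are differences between the reactant and the product, each at its lowest located minimum. The reaction energy of this step is -11.5 kcal/mol at M06-2X/def2-TZVP, -8.8 kcal/mol at ωB97M-V/def2-TZVP, a shift of +2.7 kcal/mol. For this class (203 counted steps), the same change of level shifts the reaction energy by +2.9 kcal/mol in the median, by +2.5 kcal/mol to +3.4 kcal/mol in eight of ten; this step, one of those counted, lies inside that span. As to a further step of the class, its reaction energy at M06-2X/def2-TZVP plus 2.9 kcal/mol stands for the one at ωB97M-V/def2-TZVP, with a margin of 0.5 kcal/mol, that span's farthest reach from its median; it is the shift's spread that the margin measures: how near either level comes to the true value is another matter. For this step the rule yields -11.5 kcal/mol plus 2.9 kcal/mol, that is -8.6 kcal/mol, where ωB97M-V/def2-TZVP gives -8.8 kcal/mol; the difference, 0.2 kcal/mol, is inside the margin.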